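`Fc1ccccc1[C@@H:3]([F:5])[CH2:4][SiH3:1]>>Fc1ccccc1[CH:3]=[CH2:4].[F:5][SiH3:1]`

`c1ccc([C@H:3]([F:5])[CH2:4][SiH3:1])nc1>>[F:5][SiH3:1].c1ccc([CH:3]=[CH2:4])nc1`

Each of the two reactions drawn here, read from left to right, is a four-centre beta-elimination of a 2-substituted ethylsilane.

One group separates the two structures: the 2-fluorophenyl member carries a 2-fluorophenyl ring on C3, and the 2-pyridyl member carries a 2-pyridyl ring there. Both rings are six-membered. In the 2-fluorophenyl member, the ring position next to the point of attachment is a carbon bearing a fluorine; in the 2-pyridyl member, that position is the ring nitrogen. The rest of each molecule is a two-carbon chain: C3 bears F5, one hydrogen and the ring, and C4 is a methylene carbon linking C3 to Si1, a silicon with three hydrogens. In both reactions, Si1-F5 forms, and Si1-C4 and C3-F5 break, all in the same step. C4-C3 rises to a double bond. The changed group stands directly on C3, an atom that loses a bond. The atom that differs lies two bonds away from C3, outside the reacting atoms. The products are fluorosilane, with F5 now on Si1, and an alkene that keeps its ring on C3.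

The kind of energy and the medium stay the same throughout: electronic energy, in the gas phase; the energies at both levels rest on the geometries optimised at B3LYP-D3(BJ)/def2-SVP; for either member a barrier is the height above the reactant at its lowest located minimum; a gap is called only where it is larger than 1.0 kcal/mol. The 2-fluorophenyl member's barrier stands at 32.4 kcal/mol and the 2-pyridyl member's at 34.8 kcal/mol at B3LYP-D3(BJ)/def2-SVP; the 2-fluorophenyl member's is the lower by 2.4 kcal/mol. For the 2-fluorophenyl member the barrier at B3LYP-D3(BJ)/def2-TZVP is 27.6 kcal/mol, for the 2-pyridyl member it is 30.0 kcal/mol, a gap of 2.4 kcal/mol with the 2-fluorophenyl member as the lower. Between B3LYP-D3(BJ)/def2-SVP and B3LYP-D3(BJ)/def2-TZVP the two barriers move by -4.8 kcal/mol (the 2-fluorophenyl member) and -4.8 kcal/mol (the 2-pyridyl member); the gap, the 2-pyridyl member's barrier less the 2-fluorophenyl member's, stays at +2.4 kcal/mol: no move, to the tenth. Across 174 counted pairs of 131 reactions in this class, the same change of level moves a barrier by 3.1 kcal/mol in the median and a pair's gap by 0.5 kcal/mol, sizes without sign; eight of ten gaps move by 0.9 kcal/mol or less; where the gap is called at B3LYP-D3(BJ)/def2-SVP, in 141 pairs, the order holds at B3LYP-D3(BJ)/def2-TZVP in 123, turns in none and is too close to call in 18; the count holds this pair too. With a further pair of the class in view, what the gap is at B3LYP-D3(BJ)/def2-SVP serves as the estimate at B3LYP-D3(BJ)/def2-TZVP, and 0.9 kcal/mol is what eight of ten keep within; a single barrier is another matter: its median move, 3.1 kcal/mol, is at least twice the gap's, 0.5 kcal/mol; these numbers leave aside how near either level comes to the truth. This pair's gap moves by 0.0 kcal/mol, within the 0.9 kcal/mol that eight of ten keep; the 2-fluorophenyl member has the lower barrier at B3LYP-D3(BJ)/def2-SVP and at B3LYP-D3(BJ)/def2-TZVP alike: the order holds.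

How often such an estimate holds was counted on some computed cases of the class; for further cases it may hold less often.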